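First look: `C[C:5](N)(C[CH:7]=[CH2:4])[CH2:2][OH:3]>>C[C:5]1(N)C[CH:7]1[CH3:4].[O:3]=[CH2:2]`. The forecaster thought of a retro-ene-like fragmentation with an unusual twist.

I read the labels before going on. H3 sits on O3. O3 sits on C2, and C2 sits on C5. C5 also carries a methyl group, an amino group and a methylene that leads to C7. C7 is doubly bonded to C4. I list the changes. C4-H3 and C5-C7 form. O3-H3 and C5-C2 break. C2-O3 rises to a double bond, so formaldehyde leaves. C7-C4 drops to a single bond. C5 is already joined to C7 through the methylene, so the new bond closes a ring of three. The reacting atoms form a ring of six: H3, O3, C2, C5, C7 and C4.

Now the forecast. The forecaster reasoned that losing the strong O3-H3 bond and the C5-C2 bond in one move should be demanding. It thought that closing the new ring would cost energy already in the transition state. The forecaster judged that the amino and methyl groups on C5 would help somewhat, but that the ring would count for more. It reasoned that a stable alcohol and an alkene would be traded for formaldehyde and a cyclopropane. It concluded that such an uphill step should have a transition state resembling the products. The forecaster expected a late transition state with C5-C2 substantially broken and C4-H3 well on the way to formed. It guessed a value for the barrier and a length for each of those two bonds.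

I turn to the calculation. What follows is electronic energy at ωB97M-V/def2-TZVP on geometries from B3LYP-D3(BJ)/def2-SVP in the gas phase wherever nothing else is named, with each barrier counted from the minimum at the reactant end of the path. I start with the climb. The calculation gives a 78.4 kcal/mol barrier in electronic energy above the minimum at the reactant end of the path at ωB97M-V/def2-TZVP//B3LYP-D3(BJ)/def2-SVP in the gas phase. The blind forecast of 56.0 kcal/mol for the barrier in electronic energy above the minimum at the reactant end of the path at ωB97M-V/def2-TZVP//B3LYP-D3(BJ)/def2-SVP in the gas phase was 22.4 kcal/mol too low. I note the other energy as well, a 19.9 kcal/mol reaction energy in electronic energy between the minima at the two ends of the path at ωB97M-V/def2-TZVP//B3LYP-D3(BJ)/def2-SVP in the gas phase.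

Now the geometry. I take C4-H3. The optimised structures have C4-H3 at 1.10 Å at the product end of the path and C4-H3 at 1.23 Å at the transition state. The forecast of 1.40 Å for C4-H3 was 0.17 Å too long.

I move to C5-C2. For this bond I read C5-C2 at 1.55 Å at the reactant end of the path and C5-C2 at 2.09 Å at the transition state. The forecast of 2.15 Å for C5-C2 was 0.06 Å too long, which counts as a hit.

Two bonds of the set remain. The hydroxyl bond shows O3-H3 at 0.98 Å at the reactant end of the path and O3-H3 at 1.42 Å at the transition state. The ring bond shows C5-C7 at 2.13 Å and C5-C7 at 1.52 Å at the product end of the path.

I switch to a second measure. Bond orders are Wiberg bond orders in the IAO basis and charges are IAO charges, at B3LYP-D3(BJ)/def2-SVP. I compare the bonds in pairs. The bond order of C4-H3 at the transition state, 0.60, is larger than that of C5-C7, 0.31. The bond order of C5-C2 at the transition state, 0.48, is larger than that of O3-H3, 0.27. The two bonds between heavy atoms that keep their partners show C2-O3 with a bond order of 1.43 at the transition state and C7-C4 with a bond order of 1.30.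

Charges are next. H3 and C4 are the pair I check. I read H3 with a charge of 0.33 e at the reactant end of the path and H3 with a charge of 0.23 e at the transition state. Its new partner shows C4 with a charge of -0.30 e at the reactant end of the path and C4 with a charge of -0.42 e at the transition state.

Now I count progress, bond by bond. C4-H3 stands at 62% of its change in bond order, and C5-C7 stands at 33% of its change in bond order. O3-H3 stands at 65% of its change in bond order, and C5-C2 stands at 50% of its change in bond order. At the transition state, O3-H3 and C4-H3 are about equally far along. C4-H3 is further along than C5-C7 at the transition state. I also note a synchronicity of 0.86 at the transition state. Along the path the bonds change in one stage. The four forming and breaking bonds have made 53% of their change in bond order on average at the transition state.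

That brings me to the look of the saddle point. The blind forecast that the transition state would be late does not hold: the transition state is central.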